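`CC(=O)OC[C:4]1([C:2](=O)[N:7]=[N+:6]=[N-:3])CC1`

In one step, C4-N7 forms, C4-C2 breaks and N7-N6 breaks; C2-N7 rises to a double bond and N6-N3 rises to a triple bond. Written with its atom labels, the reaction is `CC(=O)OC[C:4]1([C:2](=O)[N:7]=[N+:6]=[N-:3])CC1>>CC(=O)OC[C:4]1([N:7]=[C:2]=O)CC1.[N:6]#[N:3]`.

The reactant, `CC(=O)OC[C:4]1([C:2](=O)[N:7]=[N+:6]=[N-:3])CC1`, is a cyclopropane with two substituents on a single ring carbon. Its ring holds three carbon atoms, and two of them are unsubstituted methylene groups. The third ring atom is the carbon labelled C4 in `CC(=O)OC[C:4]1([C:2](=O)[N:7]=[N+:6]=[N-:3])CC1`. C4 carries no hydrogen and has four carbon neighbours: the two ring methylene groups, the methylene group of an acetoxymethyl substituent, and the carbonyl carbon C2. That substituent's methylene group is joined to the oxygen of an acetate ester. C2 carries a carbonyl oxygen and the azide chain, which runs from N7 through N6 to N3. As drawn, N6 has a formal positive charge and N3 a formal negative charge, and N7 is the nitrogen attached to C2.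

Two products result. The organic product, `CC(=O)OCC1(N=C=O)CC1`, labelled `CC(=O)OC[C:4]1([N:7]=[C:2]=O)CC1`, is an isocyanate. In it, C4 keeps both ring methylene groups and the acetoxymethyl substituent, so the cyclopropane ring and the acetate ester stand unchanged. The isocyanate group is attached to C4 through N7, and its chain continues from N7 to C2 and on to the carbonyl oxygen, which stays on C2. N6 and N3 leave as dinitrogen, `N#N`. Neither product carries a formal charge.

A card of this reaction's class is counted over 58 reactions that we have computed ourselves, each with a path that joins its two ends; each is, as drawn, a Curtius rearrangement; all of them start from an acyl azide in which a tertiary carbon shifts (Curtius). The level is ωB97M-V/def2-TZVP//B3LYP-D3(BJ)/def2-SVP in the gas phase, the energies are electronic, and a barrier counts from the minimum at the reactant end of the path. Eight of ten barriers of the card lie between 28.1 kcal/mol and 31.1 kcal/mol; the median is 29.3 kcal/mol. How far such an estimate carries, the members show: left out in turn and given the median of the others, they are missed by 1.0 kcal/mol on the mean; for 95% of them the estimate lies within two kcal/mol. For this reaction the estimate, the median of the other members, is 29.3 kcal/mol. Calculated, the barrier is 31.2 kcal/mol. That lies at the upper edge of the span of the card's middle eight tenths. The estimate is 1.9 kcal/mol too low; this miss is larger than the card's mean error, 1.0 kcal/mol. At the saddle point, C4-N7 measures 2.16 Å to 2.27 Å in eight of ten of the card's reactions, 2.23 Å by the card's estimate and 2.15 Å in the calculation; C4-C2 measures 1.57 Å to 1.67 Å in eight of ten of the card's reactions, 1.63 Å by the card's estimate and 1.57 Å in the calculation; N7-N6 measures 1.77 Å to 1.81 Å in eight of ten of the card's reactions, 1.79 Å by the card's estimate and 1.77 Å in the calculation. By how far its bonds have changed, this is an early transition state.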